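`COC(=O)[C:4]#[N+:5][N-:2]C.C[C:6]#[C:8]c1cccnc1`

A methyl ester group stands on C4 and a methyl group on N2, at the two ends of one reactant, and a methyl group on C6 and a pyridine ring on C8, at the two ends of the triple bond in the other, as the reaction shows: `COC(=O)[C:4]#[N+:5][N-:2]C.C[C:6]#[C:8]c1cccnc1>>COC(=O)[c:4]1[n:5][n:2](C)[c:6](C)[c:8]1-c1cccnc1`. The step drawn here, read from left to right, is a 1,3-dipolar cycloaddition of a nitrile imine to an alkyne. In the nitrile imine `C[N-:2][N+:5]#[C:4]C(=O)OC` the chain runs from C4 through N5 to N2: C4 is joined to N5 by a triple bond, N5 carries the formal positive charge, and N2, joined to N5 by a single bond, carries the formal negative charge. The alkyne `C[C:6]#[C:8]c1cccnc1` holds its triple bond between C6 and C8, and its pyridine ring is attached through the ring carbon next but one to the ring nitrogen. Two bonds form, and the drawing pairs the ends in one way: C4-C8 joins the ester-bearing carbon of the dipole to the pyridine-bearing carbon of the alkyne, and N2-C6 joins the methyl-bearing nitrogen to the methyl-bearing carbon of the alkyne. The product `COC(=O)[c:4]1[n:5][n:2](C)[c:6](C)[c:8]1-c1cccnc1` has a new pyrazole ring of five atoms, with C4-N5, N5-N2 and C8-C6 drawn as aromatic ring bonds, the formal charges gone, and N5 as the one ring atom that bears no group. The geometries come from B3LYP-D3(BJ)/def2-SVP; the barriers, electronic energies in the gas phase, count from the separated molecules. This step's barrier is 15.3 kcal/mol at B3LYP/def2-SVP and 4.4 kcal/mol at B3LYP-D3(BJ)/def2-SVP: it moves by -10.9 kcal/mol. In its class, 112 steps computed alike, the same change comes to -6.0 kcal/mol in the median and to between -7.6 kcal/mol and -4.8 kcal/mol in eight of ten: this step lies under the lower end of that span. For a next step computed alike expect the barrier at B3LYP-D3(BJ)/def2-SVP within 1.6 kcal/mol of its barrier at B3LYP/def2-SVP plus the class's median: of the steps counted, eight of ten or more bear that out. With nothing added this step's barriers at B3LYP/def2-SVP and at B3LYP-D3(BJ)/def2-SVP lie 10.9 kcal/mol apart; adding the median gives 9.3 kcal/mol and leaves 4.9 kcal/mol: outside the allowance. None of the 112 steps counted is this step.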